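I start with what is drawn. In `COC(=O)C[C:9]#[N+:1][S-:6]` a three-atom chain runs C9, N1, S6. C9 is triple-bonded to N1, N1 carries a formal plus and S6 a formal minus. C9 also holds a methylene group, and that methylene leads to a methyl ester. Now the partner, `[CH2:2]=[C:3](C)OC`. Its double bond joins C3 and C2. C3 holds a methyl group and a methoxy group. C2 is a plain methylene end.

So the two ends of the chain, C9 and S6, must each find one alkene carbon, and a ring closes. I count two ways to pair them. On the substituted carbon at carbon path, C9-C3 forms and S6-C2 forms, which gives `COC(=O)C[C:9]1=[N:1][S:6][CH2:2][C@:3]1(C)OC`. On the substituted carbon at sulfur path, C9-C2 forms and S6-C3 forms, which gives `COC(=O)C[C:9]1=[N:1][S:6][C@@:3](C)(OC)[CH2:2]1`. In both products the old alkene bond between C2 and C3 drops to a single bond, and the triple bond between C9 and N1 drops to a double bond. That fixes the fork.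

What could be guessed from the structures alone? The forecaster reasoned that the methoxy group on C3 would push density onto C2. The forecaster judged that C9 would be the electron-poor end of the chain. The forecaster expected that C2 would bond to C9 and that S6 would then close onto C3, where the oxygen could share a developing cation. The forecaster argued that the rival pairing would put that cationic character on the wrong carbon. The forecaster expected that the substituted carbon at sulfur path would have the lower barrier. It reasoned that the mismatch would set the two barriers apart by a definite gap.

I need the ground rule for energies now: unless something else is named, an energy here is an electronic energy at ωB97M-V/def2-TZVP on geometries from B3LYP-D3(BJ)/def2-SVP in the gas phase, and a barrier is counted from the separated molecules. The blind forecast that the substituted carbon at sulfur path would have the lower barrier holds: the barrier in electronic energy above the separated molecules at ωB97M-V/def2-TZVP//B3LYP-D3(BJ)/def2-SVP in the gas phase on the substituted carbon at carbon path, 14.8 kcal/mol, is higher than that on the substituted carbon at sulfur path, 8.8 kcal/mol. On the size of the gap: the blind forecast of 3.5 kcal/mol for the gap by which the substituted carbon at sulfur path would lie below the other, both barriers taken in electronic energy above the separated molecules at ωB97M-V/def2-TZVP//B3LYP-D3(BJ)/def2-SVP in the gas phase, came out 2.5 kcal/mol too small. The barrier in electronic energy above the separated molecules at ωB97M-V/def2-TZVP//B3LYP-D3(BJ)/def2-SVP in the gas phase of the substituted carbon at sulfur path lies 6.0 kcal/mol below that of the substituted carbon at carbon path, and the substituted carbon at sulfur path is favoured over the substituted carbon at carbon path, of the paths computed.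

I want a second reading of the same two barriers. The barrier in electronic energy above the separated molecules at B3LYP-D3(BJ)/def2-SVP in the gas phase on the substituted carbon at sulfur path, 2.5 kcal/mol, is lower than that on the substituted carbon at carbon path, 9.0 kcal/mol. Now the products of the two paths. The reaction energy in electronic energy between the separate, relaxed molecules of the two sides at ωB97M-V/def2-TZVP//B3LYP-D3(BJ)/def2-SVP in the gas phase on the substituted carbon at carbon path, -49.2 kcal/mol, is higher than that on the substituted carbon at sulfur path, -51.9 kcal/mol.

Next I look inside the two transition states. Bond orders are Wiberg bond orders in the IAO basis and charges are IAO charges, at B3LYP-D3(BJ)/def2-SVP. The transition state is early in both paths. I take one structure at a time. The two forming bonds have made 32% of their change in bond order on average at the transition state of the substituted carbon at carbon path. That structure has a synchronicity of 0.97 at the transition state of the substituted carbon at carbon path. Now I switch paths: the two forming bonds have made 23% of their change in bond order on average at the transition state of the substituted carbon at sulfur path. Here I find a synchronicity of 0.67 at the transition state of the substituted carbon at sulfur path. Which of its two forming bonds has moved on? At the transition state of the substituted carbon at sulfur path, C9-C2 is further along than S6-C3.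

Charges are my final question, and I begin at the carbon end of the chain. The charge on C9 at the transition state of the substituted carbon at carbon path, 0.09 e, and that at the transition state of the substituted carbon at sulfur path, 0.11 e, are about the same. The alkene carbons come next. One saddle point has C3 with a charge of 0.18 e at the transition state of the substituted carbon at carbon path and C2 with a charge of -0.34 e. The other has C2 with a charge of -0.40 e at the transition state of the substituted carbon at sulfur path and C3 with a charge of 0.26 e. Then the sulfur end of the chain: the charge on S6 at the transition state of the substituted carbon at sulfur path, -0.12 e, is more negative than that at the transition state of the substituted carbon at carbon path, 0.04 e. Does the charge on S6 at the transition state go along with the barrier here?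

In this pair the lower barrier in electronic energy above the separated molecules at ωB97M-V/def2-TZVP//B3LYP-D3(BJ)/def2-SVP in the gas phase goes with the more negative charge on S6 at the transition state.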